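What do the drawn structures say before any number is asked for? The reactant is `C=[CH:8][N:9](O)[CH2:3][NH:1]C`. N9 carries a hydroxyl group, the vinyl carbon C8 and the methylene carbon C3. C3 sits between two nitrogen atoms, N9 and N1, and N1 bears a methyl group and a hydrogen. C8 is one end of a carbon-carbon double bond with a terminal methylene group. The products are `O[N:9]=[CH2:3]` and `C=[CH:8][NH:1]C`. To get there, N1-C8 forms, N9-C8 breaks, C3-N1 breaks, and C3-N9 rises to a double bond. The reacting atoms N1, C3, N9 and C8 form a ring of four atoms at the transition state.

What would one guess from this alone? The forecaster reasoned that a shift of an amino group through so small a ring should suffer from poor overlap, and it expected a high barrier. The forecaster thought that the lone pair on N9 could push toward C3 as N1 leaves, so that C3-N1 should stretch first. The forecaster argued that N9-C8 would be stiffened by conjugation with the vinyl group, and that it could break only once N1 had begun to bond to C8. The forecaster judged that both products should be stabilised, and it expected a transition state near the middle of the path. The forecaster pictured a loosening at C3 followed by attack at C8, and it expected two stages through the one saddle point.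

Before any of this can be tested, the conventions have to be known. For the energies, the level is B3LYP-D3(BJ)/def2-SVP in the gas phase and the energies are given in electronic energy, unless something else is named; a barrier is counted from the minimum at the reactant end of the path. For the bonds, bond orders are Wiberg bond orders in the IAO basis and charges are IAO charges.

Where do the atoms of the ring stand at the reactant end of the stretch, and what has the energy already come to there? In the calculation, 1% into the stretch of the path in which the bonds change, the electronic energy at B3LYP-D3(BJ)/def2-SVP in the gas phase stands at 30.3 kcal/mol above the minimum at the reactant end of the path; N1-C8 is 2.19 Å long (bond order 0.08), N9-C8 is 1.45 Å long (1.03), C3-N1 is 1.43 Å long (1.03).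

The next thing to know is the top of the path. How high is it? The optimised saddle point stands for a barrier in electronic energy above the minimum at the reactant end of the path at B3LYP-D3(BJ)/def2-SVP in the gas phase that comes to 65.7 kcal/mol. A second treatment on the same geometry yields a barrier in electronic energy above the minimum at the reactant end of the path at ωB97M-V/def2-TZVP//B3LYP-D3(BJ)/def2-SVP in the gas phase that comes to 62.1 kcal/mol. On the height, the blind forecast of 45.0 kcal/mol for the barrier in electronic energy above the minimum at the reactant end of the path at B3LYP-D3(BJ)/def2-SVP in the gas phase lies 20.7 kcal/mol under the calculated value.

Where along the stretch is that top found? The transition state lies at 38% of the stretch of the path in which the bonds change. As to its position, the blind forecast that the transition state would be central holds: judged by how far the bond changes have come, the transition state is central.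

Now the sequence, which needs a mark for each bond. For the new bond, N1-C8 is half changed at 29% of the stretch of the path in which the bonds change. For the bond from the hydroxylamine nitrogen to the vinyl carbon, N9-C8 is half changed at 38% of that stretch. For the bond at the methylene carbon, C3-N1 is half changed at 64% of that stretch. The blind forecast that C3-N1 would change before N9-C8 along the path does not hold: along the path C3-N1 lags behind N9-C8. Relative to the forming bond, along the path C3-N1 lags behind N1-C8.

Does the path show a break in its course? Regarding its shape, the blind forecast that the path would run in two stages does not hold: the path has a single stage.

What remains is the product end: how separate are the two fragments, and where does the energy stand? The computed path closes as follows in the molecule: 99% into the stretch of the path in which the bonds change, the electronic energy at B3LYP-D3(BJ)/def2-SVP in the gas phase stands at 21.8 kcal/mol above the minimum at the reactant end of the path; N1-C8 is 1.39 Å long (bond order 1.11), N9-C8 is 2.68 Å long (0.01), C3-N1 is 2.38 Å long (0.06).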